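`C[SiH2:1][C:6](c1cccc(C(F)(F)F)c1)=[O:7]`

Si1 carries a methyl group and two hydrogens and is bonded to the carbonyl carbon C6, which also bears an aryl ring with a trifluoromethyl group in the meta position; O7 is the carbonyl oxygen. The reaction as drawn is `C[SiH2:1][C:6](c1cccc(C(F)(F)F)c1)=[O:7]>>C[SiH2:1][O:7][C:6]c1cccc(C(F)(F)F)c1`. The step drawn here, read from left to right, is a 1,2-shift of silicon from carbon to oxygen in an acylsilane. Si1-O7 forms, Si1-C6 breaks and C6-O7 drops to a single bond. C6 is left with two bonds as drawn, one to O7 and one to the ring. The ring and its trifluoromethyl group keep their bonds as drawn.

The forecaster reasoned that the silicon-oxygen bond should be considerably stronger than the silicon-carbon bond it replaces. It judged that converting the carbonyl into a divalent carbon would be expensive. It expected the oxygen lone pair and conjugation with the ring to recover only part of that cost. The forecaster judged that the meta trifluoromethyl group would have a mild inductive effect. The forecaster expected a clearly uphill step. It pictured silicon bridging C6 and O7 with the pi bond of the carbonyl partly broken, and it expected a barrier above the energy of the product.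

How high is the saddle point? Here the level is ωB97M-V/def2-TZVP//B3LYP-D3(BJ)/def2-SVP in the gas phase, energies are told in electronic energy and a barrier is measured from the reactant at its lowest located minimum, save where something else is named. The calculation gives a barrier that comes to 29.6 kcal/mol in electronic energy above the reactant at its lowest located minimum at ωB97M-V/def2-TZVP//B3LYP-D3(BJ)/def2-SVP in the gas phase. The blind forecast of 33.0 kcal/mol for the barrier in electronic energy above the reactant at its lowest located minimum at ωB97M-V/def2-TZVP//B3LYP-D3(BJ)/def2-SVP in the gas phase was 3.4 kcal/mol too high.

The bare electronic energy opens a series of kinds of energy. Zero-point energy is the vibrational energy that a molecule retains in its lowest vibrational state. With this term included, the step has a barrier that comes to 29.0 kcal/mol in electronic energy with zero-point energy above the reactant at its lowest located minimum at ωB97M-V/def2-TZVP//B3LYP-D3(BJ)/def2-SVP in the gas phase. Going from electronic energy to electronic energy with zero-point energy at B3LYP-D3(BJ)/def2-SVP in the gas phase moves the barrier, counted from the reactant at its lowest located minimum, by 0.6 kcal/mol: the two values count as about the same. The enthalpy scale brings a barrier that comes to 28.6 kcal/mol in enthalpy above the reactant at its lowest located minimum at ωB97M-V/def2-TZVP//B3LYP-D3(BJ)/def2-SVP in the gas phase. Free energy in the harmonic treatment comes next, with a barrier that comes to 29.3 kcal/mol in free energy (harmonic, 1 atm) above the reactant at its lowest located minimum at ωB97M-V/def2-TZVP//B3LYP-D3(BJ)/def2-SVP in the gas phase. Going from electronic energy to free energy (harmonic, 1 atm) at B3LYP-D3(BJ)/def2-SVP in the gas phase moves the barrier, counted from the reactant at its lowest located minimum, by 0.3 kcal/mol: the two values count as about the same. The treatment of the low modes then yields a barrier that comes to 29.2 kcal/mol in free energy (low modes after Grimme, 1 atm) above the reactant at its lowest located minimum at ωB97M-V/def2-TZVP//B3LYP-D3(BJ)/def2-SVP in the gas phase. Going from electronic energy to free energy (low modes after Grimme, 1 atm) at B3LYP-D3(BJ)/def2-SVP in the gas phase moves the barrier, counted from the reactant at its lowest located minimum, by 0.4 kcal/mol: the two values count as about the same. The standard state is the remaining term: the harmonic treatment gives a barrier that comes to 29.3 kcal/mol in free energy (harmonic, 1 M) above the reactant at its lowest located minimum at ωB97M-V/def2-TZVP//B3LYP-D3(BJ)/def2-SVP in the gas phase, and the low-mode treatment gives a barrier that comes to 29.2 kcal/mol in free energy (low modes after Grimme, 1 M) above the reactant at its lowest located minimum at ωB97M-V/def2-TZVP//B3LYP-D3(BJ)/def2-SVP in the gas phase.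

The starting point of the count is a choice as well. The path's own end serves as the other zero, with a barrier that comes to 29.4 kcal/mol in electronic energy above the minimum at the reactant end of the path at ωB97M-V/def2-TZVP//B3LYP-D3(BJ)/def2-SVP in the gas phase.

What remains is where the step leads. The step ends with a 25.3 kcal/mol reaction energy in electronic energy between the reactant and the product, each at its lowest located minimum at ωB97M-V/def2-TZVP//B3LYP-D3(BJ)/def2-SVP in the gas phase. The blind forecast of 23.0 kcal/mol for the reaction energy in electronic energy between the reactant and the product, each at its lowest located minimum at ωB97M-V/def2-TZVP//B3LYP-D3(BJ)/def2-SVP in the gas phase was 2.3 kcal/mol too low. The path itself has a 25.1 kcal/mol reaction energy in electronic energy between the minima at the two ends of the path at ωB97M-V/def2-TZVP//B3LYP-D3(BJ)/def2-SVP in the gas phase. The path also has a 31.5 kcal/mol reaction energy in electronic energy between the minima at the two ends of the path at B3LYP-D3(BJ)/def2-SVP in the gas phase.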